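How far along its path does the saddle point of this step lie, how does that go with the reaction energy, and where does the step stand among its like?

Start at the reactant end of the path, before any bond has started to change. There the atoms stand as on the left of `COC[C:9]1=[CH:4][CH2:1][S:3](=O)(=O)[C@H:8]1C>>COC/[C:9]([CH:4]=[CH2:1])=[CH:8]/C.O=[S:3]=O`.

The step drawn here, read from left to right, is a cheletropic loss of sulfur dioxide from a 3-sulfolene to a diene.

The reactant `COC[C:9]1=[CH:4][CH2:1][S:3](=O)(=O)[C@H:8]1C` is a cyclic sulfone with a five-membered ring. Going round that ring, S3 is bonded to C1 and to C8, C1 is bonded to C4, C4 is bonded to C9 by the ring's one carbon-carbon double bond, and C9 is bonded to C8. S3 carries two oxygen atoms, each by a double bond, and these stay on sulfur throughout the step. C1 is a methylene carbon with no substituent. C4 carries one hydrogen and nothing else beyond its ring neighbours. C9 carries no hydrogen; its substituent is a methoxymethyl group, attached through that group's methylene carbon. C8 is a stereocentre as drawn, carrying one hydrogen and a methyl group. The two carbon atoms bonded to sulfur differ as drawn: one is a plain methylene, while the other bears the methyl group and stands next to the carbon with the methoxymethyl group.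

Which bonds change? C1-S3 breaks, and C8-S3 breaks. No bond forms between atoms that were unbonded. C1-C4 rises to a double bond, C9-C8 rises to a double bond, and C4-C9 drops to a single bond. The four carbon atoms C1, C4, C9 and C8 stay linked in one chain, and S3 departs with both its oxygen atoms.

The right side of the reaction holds two molecules. One is the diene `COC/[C:9]([CH:4]=[CH2:1])=[CH:8]/C`, in which C1 is a terminal methylene, C4 carries one hydrogen, C9 keeps the methoxymethyl group, and C8 keeps the methyl group and its hydrogen. The other is sulfur dioxide `O=[S:3]=O`, with S3 at its centre.

How far, then, have C1-S3 and C8-S3 come when the path crosses its saddle point?

A bond's progress is the share made of its change in Wiberg bond order from end to end of the path; the energies, electronic, in the gas phase, at B3LYP-D3(BJ)/def2-SVP, count from the minimum at the reactant end of the path. The barrier comes to 23.5 kcal/mol, the reaction energy to +3.7 kcal/mol. The saddle point in numbers: C1-S3 2.39 Å (bond order 0.31) and C8-S3 2.36 Å (bond order 0.32). The 408 steps of its class, computed alike, have a median of 54% for how far the two breaking bonds have come at the saddle point, and eight of ten lie between 50% and 58%; here it is 60% on the mean: this step lies over the upper end of that span. These steps split at their median reaction energy, +1.1 kcal/mol: the half with the lower reaction energies has its saddle points at a median of 54%, the other half at 55%: within a point of each other: in this class the two halves do not part; this step is of the half with the higher reaction energies. Over 87 classes computed alike the classes' saddle points lie at a median of 27% in the most downhill third of the classes, by their median reaction energies (-107.9 kcal/mol to -31.5 kcal/mol), of 39% in the middle third and of 51% in the third at the uphill end (-9.5 kcal/mol to +39.7 kcal/mol); this step's class, at +1.1 kcal/mol, stands in the last third; for related steps textbooks know this direction, the more downhill the earlier the saddle point, as the Hammond postulate. On a next step of this step's class allow for 4 points to either side of the class's median: eight of ten or more of its steps lie within that. With the geometries unchanged, a better level, ωB97M-V/def2-TZVP, gives this step a barrier of 39.7 kcal/mol and a reaction energy of +17.6 kcal/mol. At ωB97M-V/def2-TZVP the median reaction energy for this step's class would be about +14 kcal/mol in place of +1.1 kcal/mol.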